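`C[C:7]1=[C:10](C#N)[C@@:2]2(Cl)[CH:1]=[CH:4][C@@H:11]1[CH2:5][CH2:9]2`

A chlorine atom sits on bridgehead C2 of `C[C:7]1=[C:10](C#N)[C@@:2]2(Cl)[CH:1]=[CH:4][C@@H:11]1[CH2:5][CH2:9]2`, and the neighbouring ring atom C10 carries the cyano group. The other bridgehead, C11, carries a hydrogen atom, and its neighbour C7 carries the methyl group. A double bond joins C7 and C10, a second one joins C1 and C4, and the two bridgeheads are also linked through the saturated pair C5 and C9, which carry hydrogen alone. The reaction as drawn is `C[C:7]1=[C:10](C#N)[C@@:2]2(Cl)[CH:1]=[CH:4][C@@H:11]1[CH2:5][CH2:9]2>>C[c:7]1[cH:11][cH:4][cH:1][c:2](Cl)[c:10]1C#N.[CH2:5]=[CH2:9]`. As drawn, from left to right, this step is a retro-Diels-Alder loss of an alkene from a bicyclooctadiene to an arene. The two bonds that break are C2-C9 and C11-C5, and C5-C9 rises to a double bond in the departing ethene. The atoms C2, C1, C4, C11, C7 and C10 form a six-membered ring as drawn, and this ring remains in the arene, with the chlorine atom on C2, the cyano group on C10 and the methyl group on C7.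

How high is the saddle point between these two sides, how far does that number differ from level to level, and which sign does the reaction energy carry at each level? The saddle point and the minima on both sides were optimised at B3LYP-D3(BJ)/def2-SVP in the gas phase, and every other level named below is a single point on those geometries. Here the level is B3LYP-D3(BJ)/def2-SVP in the gas phase, energies are told in electronic energy and a barrier is measured from the reactant at its lowest located minimum, save where something else is named.

The optimised structures give the step a barrier that comes to 30.8 kcal/mol above the reactant at its lowest located minimum, in electronic energy at B3LYP-D3(BJ)/def2-SVP in the gas phase. The first single point assigns it a barrier that comes to 32.2 kcal/mol above the reactant at its lowest located minimum, in electronic energy at B3LYP/6-31G(d)//B3LYP-D3(BJ)/def2-SVP in the gas phase. The second single point assigns it a barrier that comes to 28.4 kcal/mol above the reactant at its lowest located minimum, in electronic energy at B3LYP-D3(BJ)/def2-TZVP//B3LYP-D3(BJ)/def2-SVP in the gas phase. The third assigns it a barrier that comes to 36.9 kcal/mol above the reactant at its lowest located minimum, in electronic energy at PBE0-D3(BJ)/def2-SVP//B3LYP-D3(BJ)/def2-SVP in the gas phase.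

Now the two sides of the reaction, the bicyclic reactant against the arene and ethene. The optimised minima give a reaction energy that comes to 2.1 kcal/mol between the separate, relaxed molecules of the two sides, in electronic energy at B3LYP-D3(BJ)/def2-SVP in the gas phase. The first single point gives a reaction energy that comes to -5.5 kcal/mol between the separate, relaxed molecules of the two sides, in electronic energy at B3LYP/6-31G(d)//B3LYP-D3(BJ)/def2-SVP in the gas phase. The second gives a reaction energy that comes to -4.2 kcal/mol between the separate, relaxed molecules of the two sides, in electronic energy at B3LYP-D3(BJ)/def2-TZVP//B3LYP-D3(BJ)/def2-SVP in the gas phase. The third gives a reaction energy that comes to 12.1 kcal/mol between the separate, relaxed molecules of the two sides, in electronic energy at PBE0-D3(BJ)/def2-SVP//B3LYP-D3(BJ)/def2-SVP in the gas phase.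

What separates each barrier from that of the level where the geometry was found? For the first single point, going from B3LYP-D3(BJ)/def2-SVP to B3LYP/6-31G(d)//B3LYP-D3(BJ)/def2-SVP, in electronic energy in the gas phase, raises the barrier, counted from the reactant at its lowest located minimum, by 1.4 kcal/mol. For the second, going from B3LYP-D3(BJ)/def2-SVP to B3LYP-D3(BJ)/def2-TZVP//B3LYP-D3(BJ)/def2-SVP, in electronic energy in the gas phase, lowers the barrier, counted from the reactant at its lowest located minimum, by 2.4 kcal/mol. For the third, going from B3LYP-D3(BJ)/def2-SVP to PBE0-D3(BJ)/def2-SVP//B3LYP-D3(BJ)/def2-SVP, in electronic energy in the gas phase, raises the barrier, counted from the reactant at its lowest located minimum, by 6.1 kcal/mol. Outside that comparison, ωB97M-V/def2-TZVP, which benchmarks usually find more accurate, gives this step a barrier of 37.6 kcal/mol and a reaction energy of +5.7 kcal/mol on the same geometries. In electronic energy the step is therefore uphill, not downhill.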